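Which groups stand on the reacting atoms of `CC(C)C[C@H:6]1[CH:3]=[CH:2][CH2:7]1>>CC(C)C/[CH:6]=[CH:3]\[CH:2]=[CH2:7]`? C6 carries an isobutyl group and one hydrogen. C3 and C2 carry one hydrogen each, and C7 carries two. The isobutyl group is the only substituent, its branch point lies two bonds from C6, and the molecule holds carbon and hydrogen alone, with no formal charge.

What does the reactant look like? `CC(C)C[C@H:6]1[CH:3]=[CH:2][CH2:7]1` is a cyclobutene, a ring of four carbons with one double bond. Tracing the ring from C6 leads to C3, along the double bond to C2, on to the methylene carbon C7 and back to C6. C6 is a stereocentre: its four different neighbours are the isobutyl group, its hydrogen, C3 and C7.

Which bonds change? The bond across the ring from the double bond joins C6 and C7, and C6-C7 breaks. It is the one bond lost, and no bond forms between atoms that were apart. The three bonds left along the chain of C6, C3, C2 and C7 all change as drawn. C6-C3 rises to a double bond. C2-C7 rises to a double bond. C3-C2 drops to a single bond.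

What comes out? The product `[CH2:7]=[CH:2]/[CH:3]=[CH:6]\CC(C)C` is an open chain with two double bonds joined by a single bond, a conjugated diene. The isobutyl group stands on C6 at one end of the diene, and the methylene carbon C7 forms the other end. As drawn, the double bond between C6 and C3 is cis, with the isobutyl group and C2 on the same side. C6 is no longer a stereocentre. No atom enters or leaves, so reactant and product are isomers.

How high is the barrier to this opening? Energies are electronic, at B3LYP-D3(BJ)/def2-SVP; the barrier is counted from the minimum at the reactant end of the path; each number in a solvent rests on single points at the gas-phase geometries and is set against the gas phase; 0.5 kcal/mol or less counts as about the same. The calculation gives this ring opening a barrier of 37.5 kcal/mol in the gas phase.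

In the conductor-like model acetonitrile lowers the barrier by 0.1 kcal/mol and toluene lowers it by 0.1 kcal/mol: both count as about the same as in the gas phase. In SMD acetonitrile raises the barrier by 0.3 kcal/mol and toluene raises it by 0.4 kcal/mol: both count as about the same as in the gas phase. Which of the two continuum models is used, the conductor-like one or SMD, moves the barrier by no more than 0.5 kcal/mol for either solvent.

By charge is meant the IAO charge. The labelled atoms are the four ring carbons of the reactant as drawn, C6, C3, C2 and C7: C6-C7 breaks, C6-C3 rises to a double bond, C2-C7 rises to a double bond, and C3-C2 drops to a single bond. Signs aside, the labelled atoms bear about as much charge at the transition state as at the reactant end of the path. Take 100 steps computed alike whose labelled atoms bear about as much charge, signs aside, at the transition state: acetonitrile in the conductor-like model lowers the barrier in 51 of them, leaves it about the same in 33 and raises it in 16; this step is among the 33 with about the same barrier; in SMD acetonitrile leaves this step's barrier about the same.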